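`C=[C:3]1O[C:8](O)=[CH:2][N:1]1N`

Student: How far does the barrier of one saddle point differ from one level of theory to another?

Tutor: Take the ring of four atoms at the saddle point of this step, N1, C2, C8 and C3, where the bonds change: `C=[C:3]1O[C:8](O)=[CH:2][N:1]1N>>C=[C:3]1O[C:8]1(O)/[CH:2]=[N:1]/N`. Now read the reactant on its own. N1, C2, C8, C3 and one oxygen make up a five-membered ring, and that oxygen links C3 and C8. C3 carries the methylene group, C8 the hydroxyl group and N1 the amino group.

Turn to the product. C8-C3 forms, and with the oxygen it closes a three-membered ring. N1-C3 breaks, which opens the five-membered ring. N1-C2 rises to a double bond and C8-C2 drops to a single bond. C2 and N1 now stand in a chain on C8, outside the ring, and the amino group stays on N1.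

The saddle point and the minima on both sides were optimised at B3LYP-D3(BJ)/def2-SVP in gas phase. Each other level here is a single point on those same structures. Two questions are open. What does going from the geometry's own level to each of the others do to the barrier? And how high is the barrier at each level?

A word on the convention comes in here: barriers are counted from the minimum at the reactant end of the path; unless something else is named they are given in electronic energy, in the gas phase, at B3LYP-D3(BJ)/def2-SVP.

Take the shifts in turn. Set against B3LYP-D3(BJ)/def2-SVP, M06-2X/def2-TZVP//B3LYP-D3(BJ)/def2-SVP raises the barrier, counted from the minimum at the reactant end of the path, by 3.3 kcal/mol, both in electronic energy in the gas phase. For the remaining single point, set against B3LYP-D3(BJ)/def2-SVP, ωB97M-V/def2-TZVP//B3LYP-D3(BJ)/def2-SVP raises the barrier, counted from the minimum at the reactant end of the path, by 2.2 kcal/mol, both in electronic energy in the gas phase.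

Now the barriers themselves, in the same order, starting from the geometry's own level. The calculation arrives at a barrier of 73.6 kcal/mol in electronic energy above the minimum at the reactant end of the path at B3LYP-D3(BJ)/def2-SVP in the gas phase. The next single point brings a barrier of 76.8 kcal/mol in electronic energy above the minimum at the reactant end of the path at M06-2X/def2-TZVP//B3LYP-D3(BJ)/def2-SVP in the gas phase. The remaining one yields a barrier of 75.8 kcal/mol in electronic energy above the minimum at the reactant end of the path at ωB97M-V/def2-TZVP//B3LYP-D3(BJ)/def2-SVP in the gas phase.

What about the two ends of the path, leaving the saddle point aside? The same three levels answer, in the same order. The geometry's own level comes to a reaction energy of 21.8 kcal/mol in electronic energy between the minima at the two ends of the path at B3LYP-D3(BJ)/def2-SVP in the gas phase. The next entry is a reaction energy of 20.9 kcal/mol in electronic energy between the minima at the two ends of the path at M06-2X/def2-TZVP//B3LYP-D3(BJ)/def2-SVP in the gas phase. The remaining single point brings a reaction energy of 20.1 kcal/mol in electronic energy between the minima at the two ends of the path at ωB97M-V/def2-TZVP//B3LYP-D3(BJ)/def2-SVP in the gas phase.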